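`c1ccc([C:3]2=[CH:2][C:10](=[O:6])[C:4](=[O:8])[O:5]2)c(C2OCCO2)c1>>c1ccc([C:3]([CH:2]=[C:10]=[O:6])=[O:5])c(C2OCCO2)c1.[C-:4]#[O+:8]`

`CC(=O)N(C)c1ccccc1[C:3]1=[CH:2][C:10](=[O:6])[C:4](=[O:8])[O:5]1>>CC(=O)N(C)c1ccccc1[C:3]([CH:2]=[C:10]=[O:6])=[O:5].[C-:4]#[O+:8]`

Each of the two reactions drawn here, read from left to right, is a loss of carbon monoxide from a furan-2,3-dione to an alpha-oxoketene.

The single change between the two structures is one substituent on the benzene ring. The 1,3-dioxolan-2-yl member carries a five-membered cyclic acetal, bound through its carbon between the two ring oxygens, and the acetyl(methyl)amino member carries a nitrogen that bears a methyl group and an acetyl group. In each member this substituent stands ortho to the benzene carbon bonded to C3. It sits on no atom that gains or loses a bond and next to none: two benzene carbons separate it from C3. Each reactant contains a five-membered ring of C3, C2, C10, C4 and O5. C3 and C2 are joined by a double bond, C10 bears the carbonyl oxygen O6, C4 bears the carbonyl oxygen O8, and the ring oxygen O5 links C4 to C3. The same bonds change in both members. O5-C4 breaks and C4-C10 breaks, which opens the ring and releases C4 with O8 as carbon monoxide. C4-O8 rises to a triple bond. O5-C3 rises to a double bond, C2-C3 drops to a single bond, and C10-C2 rises to a double bond. The products of each member are carbon monoxide and an alpha-oxoketene: C3 is a ketone carbon bonded to the benzene ring and to O5, and C2, with its one hydrogen, links it to the ketene unit of C10 and O6.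

At 1.0 kcal/mol or less a gap counts as too close to call; for either member a barrier is the height above the reactant at its lowest located minimum; the kind of energy and the level stay the same throughout: electronic energy, at B3LYP-D3(BJ)/def2-SVP; one set of geometries, from the gas phase, serves both media. The barriers in the gas phase are 29.9 kcal/mol for the 1,3-dioxolan-2-yl member and 28.2 kcal/mol for the acetyl(methyl)amino member, a gap of 1.7 kcal/mol with the acetyl(methyl)amino member as the lower. In a conductor-like polarizable continuum model of acetonitrile one finds a barrier of 32.9 kcal/mol for the 1,3-dioxolan-2-yl member and of 31.4 kcal/mol for the acetyl(methyl)amino member: the acetyl(methyl)amino member has the lower barrier, by 1.5 kcal/mol. Set against the gas phase, the conductor-like model of acetonitrile moves the 1,3-dioxolan-2-yl member's barrier by +3.0 kcal/mol and the acetyl(methyl)amino member's by +3.2 kcal/mol; with its sign, as the acetyl(methyl)amino member's barrier less the 1,3-dioxolan-2-yl member's, the gap reads -1.7 kcal/mol and then -1.5 kcal/mol: a move of 0.2 kcal/mol. Over 345 counted pairs, made of 238 reactions of this class, by size, the median move is 3.0 kcal/mol for a barrier and 0.4 kcal/mol for a gap, and eight gaps of ten move by 0.9 kcal/mol or less; among the 196 pairs with a called gap in the gas phase the order is the same in the conductor-like model of acetonitrile for 183, the other way round for none and too close to call for 13; this pair is among those counted. With a further pair of the class in view, the gap in the conductor-like model of acetonitrile is usually found within 0.9 kcal/mol of the gap in the gas phase; a single barrier is another matter: its median move, 3.0 kcal/mol, is at least twice the gap's, 0.4 kcal/mol; how true the continuum model is lies outside these numbers. With 0.2 kcal/mol, the move of this pair's gap lies within the allowance of 0.9 kcal/mol; the acetyl(methyl)amino member has the lower barrier in the gas phase and in the conductor-like model of acetonitrile alike: the order holds.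

How often such an estimate holds was counted on some computed cases of the class; for further cases it may hold less often.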